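I start with what is drawn. One partner is `C[N-:2][N+:8]#[C:1]C(F)(F)F`. Its C1 carries a trifluoromethyl group. Its N2 carries a methyl group and the formal negative charge, and N8 between them carries the formal positive charge. The other partner is `COB(OC)[C:4]#[CH:5]`. Its C4 carries the boron with two methoxy groups. Its C5 carries only a hydrogen.

What must happen? C1-C4 forms. N2-C5 forms. The product is `COB(OC)[c:4]1[c:1](C(F)(F)F)[n:8][n:2](C)[cH:5]1`, a ring of five atoms as drawn, with the boron group and the trifluoromethyl group on neighbouring carbons.

Now an estimate from the structures alone. The forecaster reasoned that the trifluoromethyl group should make the three-atom partner a good acceptor of electrons. It thought that the alkyne would act as a slight donor, so the barrier should come down against an unactivated pair. The forecaster argued that bending the linear partner and losing entropy would keep the barrier from vanishing. For the reaction energy the forecaster expected a strongly negative value, because two pi bonds would become two sigma bonds and an aromatic ring would be created.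

I need a convention before any energy: what follows is electronic energy at ωB97M-V/def2-TZVP on geometries from B3LYP-D3(BJ)/def2-SVP in the gas phase wherever nothing else is named, with each barrier counted from the complex of the two partners.

The climb to the saddle point, where the reacting atoms form a ring of five atoms, is a barrier in electronic energy above the complex of the two partners at ωB97M-V/def2-TZVP//B3LYP-D3(BJ)/def2-SVP in the gas phase that comes to 11.8 kcal/mol. On the height of that climb, the blind forecast of 12.0 kcal/mol for the barrier in electronic energy above the complex of the two partners at ωB97M-V/def2-TZVP//B3LYP-D3(BJ)/def2-SVP in the gas phase came out 0.2 kcal/mol too high, which counts as a hit. I commit to that and move to the far end of the path, where I find a -108.0 kcal/mol reaction energy in electronic energy between the minima at the two ends of the path at ωB97M-V/def2-TZVP//B3LYP-D3(BJ)/def2-SVP in the gas phase. The blind forecast of -70.0 kcal/mol for the reaction energy in electronic energy between the minima at the two ends of the path at ωB97M-V/def2-TZVP//B3LYP-D3(BJ)/def2-SVP in the gas phase came out 38.0 kcal/mol too high.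

Same saddle point, other levels. I set them side by side: on the geometries optimised at B3LYP-D3(BJ)/def2-SVP, the saddle point's and those of the minima on both sides, the barrier in electronic energy above the complex of the two partners in the gas phase comes to 9.7 kcal/mol at B3LYP-D3(BJ)/def2-SVP, 13.1 kcal/mol at M06-2X/def2-TZVP, 13.3 kcal/mol at ωB97X-D/def2-TZVP and 11.8 kcal/mol at ωB97M-V/def2-TZVP. Against the geometry's own level, going from B3LYP-D3(BJ)/def2-SVP to M06-2X/def2-TZVP//B3LYP-D3(BJ)/def2-SVP, in electronic energy in the gas phase, raises the barrier, counted from the complex of the two partners, by 3.4 kcal/mol. Likewise, going from B3LYP-D3(BJ)/def2-SVP to ωB97X-D/def2-TZVP//B3LYP-D3(BJ)/def2-SVP, in electronic energy in the gas phase, raises the barrier, counted from the complex of the two partners, by 3.6 kcal/mol.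

Now the medium. For toluene in one continuum model, going from the gas phase to a conductor-like polarizable continuum model of toluene at B3LYP-D3(BJ)/def2-SVP, in electronic energy, moves the barrier, counted from the complex of the two partners, by 0.4 kcal/mol, which counts as about the same. With the other model, going from the gas phase to the SMD (solvation model based on density) continuum model of toluene at B3LYP-D3(BJ)/def2-SVP, in electronic energy, lowers the barrier, counted from the complex of the two partners, by 1.2 kcal/mol. For acetonitrile, going from the gas phase to a conductor-like polarizable continuum model of acetonitrile at B3LYP-D3(BJ)/def2-SVP, in electronic energy, moves the barrier, counted from the complex of the two partners, by 0.8 kcal/mol, which counts as about the same. And finally, going from the gas phase to the SMD (solvation model based on density) continuum model of acetonitrile at B3LYP-D3(BJ)/def2-SVP, in electronic energy, lowers the barrier, counted from the complex of the two partners, by 1.4 kcal/mol.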